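Here is the problem as it is set: we take `C[C:7](C)([C:1](N)=O)[CH2:6][O:8]N>>C[C:7](C)=[CH2:6].N[O:8][C:1](N)=O`, the fragmentation of one reactant into two products. How high is the barrier, and which of C7-C1 and C1-O8 is further along at the transition state? The convention for the answer comes next. The RGD1 data set reports no path followed from this saddle point at a DFT level; it assigned the saddle point to this reaction with a trained classifier. The saddle point and the energies are the set's: electronic energies at B3LYP-D3/TZVP in the gas phase, each side as the set optimised it, each molecule on its own. Ours, at B3LYP-D3(BJ)/def2-SVP on the set's geometries, are the bond orders (Wiberg, IAO basis) and the IAO charges.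

We read the structures. In the reactant C7 bears two methyl groups, the amide carbon C1 and the methylene C6, and C6 bears the aminooxy oxygen O8. In the products C1 sits on O8, so C1-O8 forms, while C7-C1 breaks and C6-O8 breaks. C7-C6 rises to a double bond. The reacting atoms C1, C7, C6 and O8 close a ring of four atoms at the transition state.

What would we say with no computer at hand? The forecaster reasoned that a four-centre arrangement of this kind is electronically unfavourable, so that the barrier should be high. It thought that the amide carbonyl should bring some relief by letting C1 accept the lone pair of O8. The forecaster expected both breaking bonds to be much stretched at the saddle point, with C7-C1 expected to be the longer of the two.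

Now the energies. For the climb the calculation gives a barrier of 64.4 kcal/mol above the reactant. On that height: the blind forecast of 55.0 kcal/mol for the barrier came out 9.4 kcal/mol too low. Between the two sides we have a 7.5 kcal/mol reaction energy, and the way back has a reverse barrier of 56.9 kcal/mol above the separate products.

Next we ask how the four-membered ring looks. The optimised saddle point shows C1-O8 at 1.70 Å and C7-C1 at 2.04 Å and C6-O8 at 1.94 Å at the transition state. The forecast of 2.20 Å for C7-C1 came out 0.16 Å too long. As for the carbon-oxygen bond that breaks, the forecast of 2.00 Å for C6-O8 came out 0.06 Å too long, which counts as a hit.

How far has each bond come? In bond-order terms, C7-C1 stands at 57% of its change in bond order, and C1-O8 stands at 54% of its change in bond order. For the comparison that was asked: at the transition state, C7-C1 and C1-O8 are about equally far along.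

Answer: a barrier of 64.4 kcal/mol above the reactant at B3LYP-D3/TZVP; C7-C1 and C1-O8 equally far along at the transition state.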